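`CCC(=O)[C@@]1(C)CC/[C:9](=[O+:8]/[O-:4])[CH2:3]C1`

H3-O4 has to form and H3-C3 has to break: those are the two bonds drawn as made and lost in this reaction. Trust nothing until the drawing has been read atom by atom: `CCC(=O)[C@@]1(C)CC/[C:9](=[O+:8]/[O-:4])[CH2:3]C1>>CCC(=O)[C@@]1(C)CC[C:9]([O:8][OH:4])=[CH:3]C1`. The step drawn here, read from left to right, is a 1,4-shift of a hydrogen from the syn alkyl group of a carbonyl oxide to its end oxygen.

On the left, C9 is a member of a six-membered ring and carries a double bond to O8, and O8 carries O4, the end of the chain. O8 has a formal positive charge, O4 a formal negative one. C3 is the ring atom next to C9, and it bears H3. On the right, O4 holds the former H3, both formal charges are gone, C9-O8 drops to a single bond and C3-C9 rises to a double bond. The other ring atoms and the groups on them are drawn alike on both sides. So the drawing asks one hydrogen to move from carbon to oxygen, and it asks the ring to take on a new double bond in the same step. A drawing names no cost and no route, though. A sceptic wants to see atoms and energies along the path.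

Two conventions come in here. Unless something else is named, an energy here is an electronic energy at B3LYP-D3(BJ)/def2-SVP in the gas phase and a barrier is counted from the minimum at the reactant end of the path. The charges are IAO charges and the bond orders are of Wiberg's kind, in the IAO basis.

The atoms to hold to account are H3, C3 and O4. How much of H3 does C3 keep, and how much of it does O4 have? At 23% of the stretch of the path in which the bonds change, the electronic energy at B3LYP-D3(BJ)/def2-SVP in the gas phase is 9.2 kcal/mol above the minimum at the reactant end of the path, with H3-O4 at 1.68 Å (bond order 0.14), H3-C3 at 1.16 Å (0.76).

Next comes the saddle point for H3. Where does the transition state lie on this stretch? 40% of the stretch of the path in which the bonds change lies before the transition state. And how far have the bonds come there? Judged by how far the bond changes have come at the transition state, 42% on average (under 40% early, over 60% late), the transition state is central; the per cent of the stretch says where it lies on the way, which is another measure. The path runs in one stage.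

How high is this saddle point? The calculation gives a barrier of 14.4 kcal/mol above the minimum at the reactant end of the path, in electronic energy at B3LYP-D3(BJ)/def2-SVP in the gas phase. Beside it stands a barrier of 14.1 kcal/mol above the minimum at the reactant end of the path, in electronic energy at ωB97M-V/def2-TZVP//B3LYP-D3(BJ)/def2-SVP in the gas phase.

Now back to C3. Does it still hold H3, and has O4 taken it? At 73% of the stretch of the path in which the bonds change, the electronic energy at B3LYP-D3(BJ)/def2-SVP in the gas phase is 4.6 kcal/mol below the minimum at the reactant end of the path, with H3-O4 at 0.99 Å (bond order 0.76), H3-C3 at 1.79 Å (0.09).

From the point at 73% of that stretch the energy has 14.2 kcal/mol yet to fall to the minimum at the product end of the path. The whole step comes out with a -18.8 kcal/mol reaction energy between the minima at the two ends of the path, in electronic energy at B3LYP-D3(BJ)/def2-SVP in the gas phase.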